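The two reactions compared here share one partner, the cyclic nitrone `[O-:3][N+:5]1=[CH:2]CCC1`. Its five-membered ring holds N5, C2 and three methylene carbons. C2 bears one hydrogen and a double bond to N5, and N5 bears O3, with a formal positive charge on nitrogen and a formal negative charge on oxygen. The other partner is a terminal alkyne, `[CH:9]#[C:7]CCOC` in the methoxymethyl member and `[CH:9]#[C:7]CCC(=O)OC` in the (methoxycarbonyl)methyl member. In each alkyne C9 bears hydrogen and C7 bears a chain of two methylene carbons. That chain ends in a methoxy group in the first alkyne and in a methyl ester group in the second. The one change thus stands further off, on neither a reacting atom nor a neighbour of one.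

The methoxymethyl reaction is drawn as `C1C[N+:5]([O-:3])=[CH:2]C1.COCC[C:7]#[CH:9]>>COCC[C:7]1=[CH:9][C@@H:2]2CCC[N:5]2[O:3]1`. C2-C9 and O3-C7 form in both members, C2-N5 drops to a single bond, C7-C9 drops from a triple to a double bond, and a new ring closes through C2, C9, C7, O3 and N5.

From the structures alone, the forecaster reasoned that only a weak inductive pull would reach the reacting carbons. The forecaster argued that the ester group should be the stronger withdrawer and should lower the alkyne's empty orbital a little. It expected donation from the nitrone into that orbital to shave a small amount off the ester member's barrier. The forecaster concluded that the two barriers would be about the same, with a small difference favouring the ester-bearing alkyne.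

Energies are given in electronic energy at ωB97M-V/def2-TZVP//B3LYP-D3(BJ)/def2-SVP in the gas phase and a barrier is counted from the separated molecules, unless something else is named. The blind forecast that the two barriers would come out about the same does not hold: the barrier in electronic energy above the separated molecules at ωB97M-V/def2-TZVP//B3LYP-D3(BJ)/def2-SVP in the gas phase for the (methoxycarbonyl)methyl member, 10.4 kcal/mol, is lower than that for the methoxymethyl member, 12.5 kcal/mol. The blind forecast of 0.4 kcal/mol for the gap between the two barriers in electronic energy above the separated molecules at ωB97M-V/def2-TZVP//B3LYP-D3(BJ)/def2-SVP in the gas phase came out 1.7 kcal/mol too small. In the calculation, the barrier in electronic energy above the separated molecules at ωB97M-V/def2-TZVP//B3LYP-D3(BJ)/def2-SVP in the gas phase of the methoxymethyl member lies 2.1 kcal/mol above that of the (methoxycarbonyl)methyl member.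

What do the two transition states look like? The chain stands on C7, at one end of O3-C7, while C9, the partner of C2, bears hydrogen. The questions therefore concern these two bonds and the four atoms at their ends. By bond order is meant the Wiberg bond order in the IAO basis, by charge the IAO charge, at B3LYP-D3(BJ)/def2-SVP. The two members are about the same in the mean share of their change in bond order that the two forming bonds have made, the charge on C2, the charge on O3, the charge on C9, the charge on C7 and the synchronicity, all at the transition state. Placed on the reaction path, the transition state is early in both members.

Where does the step end? Each member arrives at a product with two five-membered rings sharing C2-N5, `COCCC1=C[C@@H]2CCCN2O1` and `COC(=O)CCC1=C[C@H]2CCCN2O1`. The reaction energy in electronic energy between the separate, relaxed molecules of the two sides at ωB97M-V/def2-TZVP//B3LYP-D3(BJ)/def2-SVP in the gas phase for the (methoxycarbonyl)methyl member, -52.6 kcal/mol, and that for the methoxymethyl member, -52.1 kcal/mol, are about the same.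

The level that supplied the geometries gives its own pair of barriers: the barrier in electronic energy above the separated molecules at B3LYP-D3(BJ)/def2-SVP in the gas phase for the (methoxycarbonyl)methyl member, 3.9 kcal/mol, is lower than that for the methoxymethyl member, 7.3 kcal/mol.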